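`[H]/[N:6]=[CH:4]/[C:8]1(C)C[CH:1]1C.[H][H]`

Let us take this case slowly, and you will follow it with me atom by atom. Begin with the ring of six reacting atoms: C1, C8, C4, N6, Ha and Hb. Four of them belong to the imine `[H]/[N:6]=[CH:4]/[C:8]1(C)C[CH:1]1C`, and the other two are the whole of the second reactant, `[H][H]`. Trace the ring once with your finger. C1 is bonded to C8 inside the three-membered carbon ring of the imine. C8 carries the imine carbon C4, and C4 is doubly bonded to N6. Ha and Hb are bonded to each other, and they close the loop between N6 and C1.

What must change to reach `C[CH2:1]C/[C:8](C)=[CH:4]/[NH2:6]`? Two bonds form, and two bonds break. C1-Hb forms and N6-Ha forms. Ha-Hb breaks and C1-C8 breaks, so the small carbon ring is opened. In the drawn product N6-C4 drops to a single bond, and C8-C4 rises to a double bond. The outcome is an open chain with an amino group at the end of a carbon-carbon double bond.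

Now the open questions. Where along the path does the transition state lie? Do the two new bonds to hydrogen change one after the other, or not? How high is the barrier?

You need two conventions to read what comes. For the energies, what follows is electronic energy at B3LYP-D3(BJ)/def2-SVP in the gas phase wherever nothing else is named, with each barrier counted from the complex of the two partners. For the bonds, the bond orders are of Wiberg's kind, in the IAO basis and the charges are IAO charges.

Start on the reactant side of the path. What is there to look at? Look at the distance from each hydrogen to its future partner, at the bond between the two hydrogens, and at the ring bond. In the calculation, at 26% of the stretch of the path in which the bonds change the electronic energy at B3LYP-D3(BJ)/def2-SVP in the gas phase is 33.1 kcal/mol above the complex of the two partners, with C1-Hb at 2.16 Å (bond order 0.03), N6-Ha at 1.95 Å (0.06), Ha-Hb at 0.76 Å (0.92), C1-C8 at 1.90 Å (0.71).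

Keep your eye on the same four bonds, and go on to the top of the path. Ask yourself what length and what bond order each of them has there. The computed path shows that at 73% of that stretch the energy is 55.0 kcal/mol, with C1-Hb at 1.63 Å (bond order 0.36), N6-Ha at 1.49 Å (0.36), Ha-Hb at 0.96 Å (0.53), C1-C8 at 2.08 Å (0.36). Where is the saddle point, then? You have just been standing on it: the transition state comes at 73% of the stretch of the path in which the bonds change.

And how do the two new bonds stand to each other at that point? The bond orders say that at the transition state, N6-Ha and C1-Hb are about equally far along. Does this hold over the whole path as well? Here the answer is that along the path N6-Ha and C1-Hb change together.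

That leaves the height. The geometry's own level gives a barrier of 55.0 kcal/mol in electronic energy above the complex of the two partners at B3LYP-D3(BJ)/def2-SVP in the gas phase. Beside it you can set the second level's value, a barrier of 64.2 kcal/mol in electronic energy above the complex of the two partners at ωB97M-V/def2-TZVP//B3LYP-D3(BJ)/def2-SVP in the gas phase.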